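The bonds to look at in `C/[C:7](=[N:6]\C(F)(F)F)[O:1][c:4]1ccccc1>>C[C:7]([N:6](C(F)(F)F)[c:4]1ccccc1)=[O:1]` are C4-N6, to be made, and C4-O1, to be broken. As drawn, from left to right, this step is a Chapman rearrangement. The reactant is a phenyl imidate: C7 carries a methyl group, a double bond to N6 and a single bond to O1, and O1 links C7 to the phenyl ring through C4. N6 carries a trifluoromethyl group. In the product, an amide, N6 has three single bonds, to C7, to C4 and to the carbon of the trifluoromethyl group, and O1 is a carbonyl oxygen on C7, which also bears the methyl group. C4, bonded to two further ring carbons and bearing no hydrogen, passes from O1 to N6. O1 and N6 are both attached to C7, and the phenyl ring crosses from one to the other over that carbon. O1-C7 rises to a double bond, and C7-N6 drops to a single bond. Barriers are told in electronic energy, at B3LYP-D3(BJ)/def2-SVP; barriers are heights above the reactant at its lowest located minimum; nothing was optimised in a solvent model: the gas-phase geometries are kept, and the energy in such a model is computed on them as they are. This step has a barrier of 45.6 kcal/mol in the gas phase and one of 45.5 kcal/mol in a conductor-like polarizable continuum model of toluene, a shift of -0.1 kcal/mol with the change of medium. In the class as counted, 151 steps, the shifts centre on a median of -1.1 kcal/mol, with eight of ten inside -1.9 kcal/mol to -0.6 kcal/mol; this step belongs to those counted and lies above that span. Where a further step of this class comes in, the barrier in the gas phase less 1.1 kcal/mol serves as the estimate of the one in the conductor-like model of toluene; the margin that goes with the estimate is 0.8 kcal/mol, the farthest that the span runs from its median; what the margin covers is the shift's spread among the counted steps, not a model's error; at 0.8 kcal/mol the margin is over half of the median's 1.1 kcal/mol: the rule says which way the barrier shifts rather than how far. Taking this step as the case, 45.6 kcal/mol less 1.1 kcal/mol is 44.5 kcal/mol; the barrier computed in the conductor-like model of toluene is 45.5 kcal/mol; the gap, 1.0 kcal/mol, lies outside the margin; the barrier in the gas phase, left as it is, lies 0.1 kcal/mol from the value computed in the conductor-like model of toluene: nearer than the rule's estimate.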